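Two molecules meet here, and their substituents can be read off the drawings. In the azide `Fc1c(F)c(F)c([N:3]=[N+:7]=[N-:9])c(F)c1F`, N3 bears the pentafluorophenyl ring, N7 is the central nitrogen and N9 is the terminal nitrogen, with no group on it. In the alkene `CO[CH:8]=[CH2:1]`, C8 carries the methoxy group and one hydrogen, while C1 is a methylene end. Either end of the nitrogen chain, N3 or N9, can bond to either alkene carbon, and the fork has two branches. On the path named substituted carbon at terminal nitrogen, N3-C1 and N9-C8 form, and the ring of `CO[C@H:8]1[CH2:1][N:3](c2c(F)c(F)c(F)c(F)c2F)[N:7]=[N:9]1` closes. On the path named substituted carbon at substituted nitrogen, N3-C8 and N9-C1 form, and the ring of `CO[C@@H:8]1[CH2:1][N:9]=[N:7][N:3]1c1c(F)c(F)c(F)c(F)c1F` closes. Each product holds a five-membered ring of three nitrogens and two carbons. The methoxy-bearing carbon is bonded to N9 in the former product and to N3 in the latter. On either path the C1-C8 double bond drops to a single bond, as does the N3-N7 double bond.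

From these structures the forecaster reasoned that the methoxy group would raise the filled frontier orbital of the alkene. It reasoned that the five fluorine atoms would pull down the empty orbital of the azide. The forecaster thought that the alkene would act as the donor and the azide as the acceptor. The forecaster expected C1 to be the nucleophilic end of the alkene and C8 to develop positive character. It reasoned that N9 would be the electrophilic site and that N3 would carry more of the negative charge. The forecaster argued that the matched pairing would join C1 to N9 and C8 to N3. The forecaster expected that this path would have the lower barrier, and it guessed the size of the gap as well.

Unless something else is named, barriers are counted from the separated molecules and given in electronic energy, in the gas phase, at ωB97M-V/def2-TZVP//B3LYP-D3(BJ)/def2-SVP. The blind forecast that the substituted carbon at substituted nitrogen path would have the lower barrier holds: the barrier in electronic energy above the separated molecules at ωB97M-V/def2-TZVP//B3LYP-D3(BJ)/def2-SVP in the gas phase on the substituted carbon at substituted nitrogen path, 16.7 kcal/mol, is lower than that on the substituted carbon at terminal nitrogen path, 21.5 kcal/mol. On the size of the gap, the blind forecast of 4.0 kcal/mol for the gap by which the substituted carbon at substituted nitrogen path would lie below the other, both barriers taken in electronic energy above the separated molecules at ωB97M-V/def2-TZVP//B3LYP-D3(BJ)/def2-SVP in the gas phase, came out 0.8 kcal/mol too small, which counts as a hit.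

Each path can now be followed to its saddle point, where the reacting atoms form a ring of five atoms. By bond order is meant the Wiberg bond order in the IAO basis, at B3LYP-D3(BJ)/def2-SVP. The calculation locates one saddle point with N3-C1 at 2.12 Å and N9-C8 at 2.16 Å at the transition state of the substituted carbon at terminal nitrogen path. There, the two forming bonds have made 36% of their change in bond order on average. The same structure shows a synchronicity of 0.99 at the transition state of the substituted carbon at terminal nitrogen path.

Turning to the other path, the optimised structure has N3-C8 at 2.26 Å and N9-C1 at 2.09 Å at the transition state of the substituted carbon at substituted nitrogen path. Here, the two forming bonds have made 32% of their change in bond order on average. At the transition state of the substituted carbon at substituted nitrogen path, N3-C8 is less advanced than N9-C1, and the structure shows a synchronicity of 0.76 at the transition state of the substituted carbon at substituted nitrogen path.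

The substituted carbon at substituted nitrogen path is favoured over the substituted carbon at terminal nitrogen path, of the paths computed. Between the two saddle points, the barrier in electronic energy above the separated molecules at ωB97M-V/def2-TZVP//B3LYP-D3(BJ)/def2-SVP in the gas phase of the substituted carbon at substituted nitrogen path lies 4.8 kcal/mol below that of the substituted carbon at terminal nitrogen path.

What, then, sets the two saddle points apart? The progress of the forming bonds is one question: the mean share of their change in bond order that the two forming bonds have made at the transition state of the substituted carbon at terminal nitrogen path, 36%, and that at the transition state of the substituted carbon at substituted nitrogen path, 32%, are about the same. As for the position along the path, the transition state is early in both paths. The balance between the two forming bonds is a separate matter, and here the synchronicity at the transition state of the substituted carbon at terminal nitrogen path, 0.99, is larger than that at the transition state of the substituted carbon at substituted nitrogen path, 0.76. On the product side, the reaction energy in electronic energy between the separate, relaxed molecules of the two sides at ωB97M-V/def2-TZVP//B3LYP-D3(BJ)/def2-SVP in the gas phase on the substituted carbon at substituted nitrogen path, -31.8 kcal/mol, is lower than that on the substituted carbon at terminal nitrogen path, -28.4 kcal/mol. For comparison, the barrier in electronic energy above the separated molecules at B3LYP-D3(BJ)/def2-SVP in the gas phase on the substituted carbon at terminal nitrogen path, 15.3 kcal/mol, is higher than that on the substituted carbon at substituted nitrogen path, 9.7 kcal/mol.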